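What does the barrier of this step, `[C-:2]#[O+:6].C[N:7](O)[C:3](N)=O>>C[N:7](O)[C:2](=[O:6])[C:3](N)=O`, come to in two kinds of calculation, and what do I allow for on a next step of its kind?

The bonds to make are C2-C3 and N7-C2, and the bond to break is N7-C3. A carbon-carbon bond forms, a carbon-nitrogen bond forms, a carbon-nitrogen bond breaks and a carbon-oxygen triple bond becomes a double bond: this pattern the step shares with the other members of its class, steps that start from two molecules, all from a public data set, all recomputed alike. For the class it counts which bonds change and which of them share an atom, nothing else in the molecules; no member has more than 10 non-hydrogen atoms.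

Take the two molecules in turn. One is carbon monoxide: C2 is its carbon, with the formal negative charge, O6 is its oxygen, with the formal positive charge, and a triple bond joins them. The other is a urea. Its carbonyl carbon C3 carries a doubly bonded oxygen, an amino group and N7. N7 carries a methyl group and a hydroxy group besides C3. At the saddle point C2, C3 and N7 form a ring of three atoms, and O6 lies outside it. The product has the carbon of carbon monoxide inserted between N7 and C3: C2 now bears N7, C3 and a double bond to O6, with no formal charge on either C2 or O6, and C3 bears C2 in place of N7. Two carbonyl groups now stand side by side.

On geometries from B3LYP-D3(BJ)/def2-SVP throughout: electronic energies in the gas phase, with barriers from the separated molecules. This step's barrier is 60.4 kcal/mol at B3LYP/def2-SVP and 56.4 kcal/mol at B3LYP-D3(BJ)/def2-SVP: it moves by -4.0 kcal/mol. The 68 steps of its class computed alike show -3.4 kcal/mol in the median for that change, eight of ten between -4.0 kcal/mol and -2.9 kcal/mol: this step lies at the lower edge of that span. Take the barrier at B3LYP/def2-SVP of a next step computed alike and add the median of its class; the barrier at B3LYP-D3(BJ)/def2-SVP should lie within 0.6 kcal/mol of that: it held in eight of ten or more of these steps. With nothing added this step's barriers at B3LYP/def2-SVP and at B3LYP-D3(BJ)/def2-SVP lie 4.0 kcal/mol apart; the sum with the median, 57.0 kcal/mol, is 0.6 kcal/mol off, within the allowance. This step is itself among the 68 steps counted.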